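The job in `c1cc([N+:7]([CH-:5][CH:8]=[CH2:1])=[CH2:6])ccn1>>c1cc([N:7]2[CH:5]=[CH:8][CH2:1][CH2:6]2)ccn1` is to make the C6-C1 bond, which joins the two methylene ends, and no bond is drawn as breaking outright. N7-C6 drops to a single bond, C8-C1 drops to a single bond, and C5-C8 rises to a double bond. The starting molecule is neutral overall and carries two formal charges on neighbouring atoms. N7 bears the formal plus and has three partners: C6 through a double bond, C5 through a single bond, and a pyridine ring through a single bond to the ring carbon opposite the ring nitrogen. C5 bears the formal minus, one hydrogen and a vinyl group, whose inner carbon is C8 and whose methylene end is C1. C6 carries two hydrogens and nothing else beyond N7. Counting along the chain of atoms, C6, N7, C5, C8 and C1 run in a row, with a methylene carbon at each end. The product has no formal charges and holds one new ring of five atoms. C6 and C1 now each bear two hydrogens and each other, and C5 and C8 bear one hydrogen apiece.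

Of this reaction's class 35 reactions are computed by us and summarised on a card (the numbers of one class's reactions, counted together); each is, as drawn, a 1,5-electrocyclisation of a C-vinyl azomethine ylide; they all start from an azomethine ylide with a CH2 end, a vinyl group as the only group on its other carbon and a carbon group other than methyl on nitrogen. A barrier counts from the minimum at the reactant end of the path; all energies are electronic, at ωB97M-V/def2-TZVP//B3LYP-D3(BJ)/def2-SVP in the gas phase. On the card the middle eight tenths of the barriers run from 7.6 kcal/mol to 9.4 kcal/mol, around a median of 8.1 kcal/mol. Estimating each member by the median of all the others gives a mean absolute error of 0.8 kcal/mol, and 89% of the members come out within two kcal/mol. The other members' median gives this reaction 8.1 kcal/mol. For this reaction the calculation gives a barrier of 7.6 kcal/mol. Held against the range that eight in ten of the card's barriers fill, this barrier lies at its lower edge, within 0.1 kcal/mol of that end. The estimate came out 0.5 kcal/mol too high, a miss smaller than the card's mean error of 0.8 kcal/mol. At the saddle point, in eight of ten of the card's reactions C6-C1 measures between 2.46 Å and 2.52 Å; the card's estimate is 2.49 Å, the calculated length 2.51 Å.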